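`Cl[C:5]#[N+:6][O-:3].C[C:4](C)=[N:7]CC#N`

Which bonds change when a nitrile oxide carrying chlorine meets an imine, and what correction and margin belong to the barrier of this step?

The ring of atoms in which the bonds change is the ring of five atoms at the saddle point, made up of C5, N6, O3, C4 and N7, in the reaction `Cl[C:5]#[N+:6][O-:3].C[C:4](C)=[N:7]CC#N>>C[C:4]1(C)[O:3][N:6]=[C:5](Cl)[N:7]1CC#N`. The step drawn here, read from left to right, is a 1,3-dipolar cycloaddition of a nitrile oxide to an imine.

The nitrile oxide `Cl[C:5]#[N+:6][O-:3]` brings a chain of three reacting atoms: C5, N6 and O3. C5 bears the chlorine and is joined to N6 by a triple bond. N6 carries the positive formal charge and O3 the negative one. The imine `C[C:4](C)=[N:7]CC#N` has no formal charges, and its double bond joins C4 and N7. C4 bears two methyl groups. N7 bears a methylene group, and that methylene group carries a cyano group.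

Two bonds form, and each joins an end of the three-atom chain to an end of the imine double bond. C5-N7 forms between the carbon end of the nitrile oxide and the imine nitrogen. O3-C4 forms between the oxygen end and the imine carbon. In the same step, C5-N6 drops to a double bond and N7-C4 drops to a single bond. N6 and O3 are joined by a single bond on both sides as drawn.

The product `C[C:4]1(C)[O:3][N:6]=[C:5](Cl)[N:7]1CC#N` is neutral and has a new ring of five atoms: C4 now bears O3, N7 and its two methyl groups, while C5 bears the chlorine, N7 and a double bond to N6.

Both barriers count from the separated molecules, at B3LYP-D3(BJ)/def2-SVP in the gas phase, with geometries and harmonic frequencies of that level; in this class two molecules meet at the saddle point. The energy that vibrations keep at absolute zero, the zero-point energy, differs between starting point and saddle point: that difference is added. In electronic energy 2.2 kcal/mol, with zero-point energy 3.0 kcal/mol: this reaction's correction comes to +0.8 kcal/mol. 57 reactions of the class are counted: their median correction is +0.8 kcal/mol, and four of five run from +0.5 kcal/mol to +1.4 kcal/mol. Adding 0.8 kcal/mol to the electronic barrier of each of these reactions gave the one with zero-point energy to within 0.6 kcal/mol in at least four cases in five: the margin to keep. Here: 2.2 kcal/mol plus 0.8 kcal/mol makes 3.0 kcal/mol, against 3.0 kcal/mol computed: 0.0 kcal/mol apart, inside the margin.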